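Start with the drawing, and with the groups it puts on and next to the reacting atoms: `C/[C:5](=[CH:4]/[C:1](C(F)(F)F)=[O:2])[O:7][C:3](=O)c1c(F)c(F)c(F)c(F)c1F>>C[C:5](/[CH:4]=[C:1](/C(F)(F)F)[O:2][C:3](=O)c1c(F)c(F)c(F)c(F)c1F)=[O:7]`. As drawn, from left to right, this step is a 1,5-shift of an acyl group between the two oxygens of an enol ester of a 1,3-dicarbonyl compound. What sits at C5? A methyl group, the oxygen O7 and a double bond to C4. C4 carries one hydrogen and links C5 to C1. And C1? It bears a trifluoromethyl group and a double bond to O2, so the reactant has a ketone carbonyl at this end of the chain and the enol ester at the other end. O7 is the link to the acyl group: it is joined to C3, and C3 carries its own carbonyl oxygen and a benzene ring bearing five fluorine atoms. You therefore have two oxygens, O2 and O7, with three carbons between them, and the acyl carbon is bonded to O7 alone.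

Which bonds change? At C3, O7-C3 breaks and O2-C3 forms, one bond lost and one bond made at the acyl carbon. What happens along the chain between the two oxygens? The double bonds change places. C5-O7 rises to a double bond and C4-C5 drops to a single bond; C1-C4 rises to a double bond and O2-C1 drops to a single bond. In the product the ester oxygen is O2, on the carbon with the trifluoromethyl group, and C5 is a ketone carbon beside its methyl group.

Counted from the reactant at its lowest located minimum: electronic energies, gas phase, geometries from B3LYP-D3(BJ)/def2-SVP throughout. The barrier of this step: 14.0 kcal/mol at B3LYP-D3(BJ)/def2-SVP; 14.5 kcal/mol at B3LYP-D3(BJ)/def2-TZVP; the move, +0.5 kcal/mol. The 160 steps of its class computed alike show -0.1 kcal/mol in the median for that change, eight of ten between -0.5 kcal/mol and +0.7 kcal/mol: this step lies inside that span. Between B3LYP-D3(BJ)/def2-SVP and B3LYP-D3(BJ)/def2-TZVP the class's median move is small, -0.1 kcal/mol: on a next step of this class computed alike it is the allowance that counts: 0.8 kcal/mol around the barrier at B3LYP-D3(BJ)/def2-SVP with the median added, as in eight of ten or more of these steps. For this step too the sum came within the allowance: 13.9 kcal/mol, 0.6 kcal/mol from its barrier at B3LYP-D3(BJ)/def2-TZVP.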